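Question: how does the ring closure of `CC(=O)C(C)=C(N)N` to `CC1=C(C)C(N)(N)O1` run, where along the path does the transition state lie, and how high is the barrier?

Start with what the drawn structures show. In `C[C:9](=[O:7])[C:3](C)=[C:1](N)N` the atom C1 carries two amino groups and is doubly bonded to C3. C3 carries a methyl group and is joined to C9, the carbon of an acetyl group, whose oxygen is O7. In `C[C:9]1=[C:3](C)[C:1](N)(N)[O:7]1` the atoms O7, C9, C3 and C1 make up a four-membered ring. One bond is new: C1-O7 forms. Along with it C1-C3 drops to a single bond, C9-C3 rises to a double bond, and C9-O7 drops to a single bond. C1 ends with four single bonds, to both nitrogens, to C3 and to O7.

From the structures alone, the forecaster reasoned that the two amino groups would feed electron density through the double bond toward the acetyl group. It reasoned that this stabilisation of the open form would be given up once C1 is saturated. The forecaster also thought that a small ring with a double bond inside it should be costly, so that the closure should run clearly upward in energy. With a product expected to lie above the reactant, the transition state should look like the product and come late. The forecaster pictured the twist, the bond formation and the shift of the double bonds as going on jointly, so that the path should have a single stage. Weighing these costs, the forecaster expected a high barrier.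

Now the path itself, with two conventions. On the energies, barriers are counted from the minimum at the reactant end of the path; unless something else is named they are given in electronic energy, in the gas phase, at B3LYP-D3(BJ)/def2-SVP. On the bonds, the bond orders are of Wiberg's kind, in the IAO basis.

The thing to watch is the distance between O7 and C1. In the calculation, at 28% of the stretch of the path in which the bonds change the electronic energy at B3LYP-D3(BJ)/def2-SVP in the gas phase is 36.0 kcal/mol above the minimum at the reactant end of the path, with C1-O7 at 2.19 Å (bond order 0.17). How does the same contact stand near the product end of the stretch? There, at 95% of that stretch the energy is 37.7 kcal/mol, with C1-O7 at 1.68 Å (bond order 0.63).

Where between these points is the top? The transition state comes at 73% of the stretch of the path in which the bonds change. As to its position, the blind forecast that the transition state would be late holds: judged by how far the bond changes have come, the transition state is late. The forecast that the path would run in one stage holds: the path has a single stage.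

What remains is the height. The top of this path corresponds to a 38.2 kcal/mol barrier in electronic energy above the minimum at the reactant end of the path at B3LYP-D3(BJ)/def2-SVP in the gas phase. A single-point energy on the same geometries yields a 34.1 kcal/mol barrier in electronic energy above the minimum at the reactant end of the path at ωB97M-V/def2-TZVP//B3LYP-D3(BJ)/def2-SVP in the gas phase. For the barrier, the blind forecast of 35.0 kcal/mol for the barrier in electronic energy above the minimum at the reactant end of the path at B3LYP-D3(BJ)/def2-SVP in the gas phase was 3.2 kcal/mol too low.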